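Let us start with what sits around the reacting atoms in `c1coc(C[C:4](=[O:3])[CH2:6][SiH3:5])c1>>c1coc(C[C:4]([O:3][SiH3:5])=[CH2:6])c1`. The carbonyl carbon C4 carries O3, a methylene that links it to the furan ring, and C6. C6 is a second methylene, and it bears the silyl group through Si5. We read the change off the drawing: Si5-O3 forms and Si5-C6 breaks, while C4-O3 drops to a single bond and C6-C4 rises to a double bond.

As drawn, from left to right, this step is a 1,3-shift of a silyl group from carbon to oxygen.

What would one expect from these structures alone? The forecaster reasoned that Si5 would bridge C6 and O3 at the saddle point in one concerted move. It argued that an oxygen lone pair could donate into silicon while the bond to C6 would still be largely intact. The forecaster judged the furylmethyl group a spectator. It expected the cyclic geometry to cost real energy all the same. For the overall energy, the forecaster reasoned that the new silicon-oxygen bond should be stronger than the lost silicon-carbon bond. It expected the exchange of a carbon-oxygen double bond for a carbon-carbon one to be costly. The forecaster concluded that the first effect should dominate and that the product should lie below the reactant. It thought a terminal alkene would keep the gain moderate.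

Now we need energies, and the level is ωB97M-V/def2-TZVP//B3LYP-D3(BJ)/def2-SVP in the gas phase and the energies are given in electronic energy, unless something else is named; a barrier is counted from the reactant at its lowest located minimum. Our reference point for the climb is a 29.6 kcal/mol barrier in electronic energy above the reactant at its lowest located minimum at ωB97M-V/def2-TZVP//B3LYP-D3(BJ)/def2-SVP in the gas phase. The blind forecast of 32.0 kcal/mol for the barrier in electronic energy above the reactant at its lowest located minimum at ωB97M-V/def2-TZVP//B3LYP-D3(BJ)/def2-SVP in the gas phase was 2.4 kcal/mol too high.

Let us walk through the kinds of energy, one at a time. With zero-point energy we arrive at a 28.8 kcal/mol barrier in electronic energy with zero-point energy above the reactant at its lowest located minimum at ωB97M-V/def2-TZVP//B3LYP-D3(BJ)/def2-SVP in the gas phase. Going from electronic energy to electronic energy with zero-point energy at B3LYP-D3(BJ)/def2-SVP in the gas phase moves the barrier, counted from the reactant at its lowest located minimum, by 0.8 kcal/mol, which counts as about the same. Enthalpy brings us to a 28.4 kcal/mol barrier in enthalpy above the reactant at its lowest located minimum at ωB97M-V/def2-TZVP//B3LYP-D3(BJ)/def2-SVP in the gas phase. Going from electronic energy to enthalpy at B3LYP-D3(BJ)/def2-SVP in the gas phase lowers the barrier, counted from the reactant at its lowest located minimum, by 1.2 kcal/mol. On the board, the harmonic free energy comes to a 29.3 kcal/mol barrier in free energy (harmonic, 1 atm) above the reactant at its lowest located minimum at ωB97M-V/def2-TZVP//B3LYP-D3(BJ)/def2-SVP in the gas phase. Going from electronic energy to free energy (harmonic, 1 atm) at B3LYP-D3(BJ)/def2-SVP in the gas phase moves the barrier, counted from the reactant at its lowest located minimum, by 0.3 kcal/mol, which counts as about the same. At the other standard state we write a 29.3 kcal/mol barrier in free energy (harmonic, 1 M) above the reactant at its lowest located minimum at ωB97M-V/def2-TZVP//B3LYP-D3(BJ)/def2-SVP in the gas phase.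

The treatment of low modes after Grimme places each vibration's entropy between that of a harmonic oscillator and that of a free rotor, closer to the rotor the softer the vibration, and it leaves zero-point energy and enthalpy harmonic. That treatment gives a 29.2 kcal/mol barrier in free energy (low modes after Grimme, 1 atm) above the reactant at its lowest located minimum at ωB97M-V/def2-TZVP//B3LYP-D3(BJ)/def2-SVP in the gas phase. With the other standard state we have a 29.2 kcal/mol barrier in free energy (low modes after Grimme, 1 M) above the reactant at its lowest located minimum at ωB97M-V/def2-TZVP//B3LYP-D3(BJ)/def2-SVP in the gas phase.

From where else can we count? The minimum at the reactant end of the path is a starting point of its own. From there the calculation gives a 28.0 kcal/mol barrier in electronic energy above the minimum at the reactant end of the path at ωB97M-V/def2-TZVP//B3LYP-D3(BJ)/def2-SVP in the gas phase.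

Where does the step lead? The path ends with a -8.2 kcal/mol reaction energy in electronic energy between the minima at the two ends of the path at ωB97M-V/def2-TZVP//B3LYP-D3(BJ)/def2-SVP in the gas phase. We also note a -4.9 kcal/mol reaction energy in electronic energy between the minima at the two ends of the path at B3LYP-D3(BJ)/def2-SVP in the gas phase. Our last entry is a -6.5 kcal/mol reaction energy in electronic energy between the separate, relaxed molecules of the two sides at ωB97M-V/def2-TZVP//B3LYP-D3(BJ)/def2-SVP in the gas phase. The blind forecast of -10.0 kcal/mol for the reaction energy in electronic energy between the separate, relaxed molecules of the two sides at ωB97M-V/def2-TZVP//B3LYP-D3(BJ)/def2-SVP in the gas phase was 3.5 kcal/mol too low.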